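Groups at the reacting atoms first, read off `COC[N:2]=[N+:1]=[N-:9].COC(=O)C[C:5](C)=[CH2:4]>>COC[N:2]1[N:1]=[N:9][CH2:4][C@@:5]1(C)CC(=O)OC`. N2 carries a methoxymethyl group, and the azide chain runs on through N1, with a formal plus, to N9, with a formal minus. C5 carries a methyl group and a methylene that bears the ester group, while C4 is a bare methylene end. The ester group therefore sits one carbon away from C5. Two bonds form: N2-C5 and N9-C4. C5-C4 drops to a single bond, and so does N2-N1. The product `COC[N:2]1[N:1]=[N:9][CH2:4][C@@:5]1(C)CC(=O)OC` holds a five-membered ring, and C5 ends up with no hydrogen on it.

As drawn, from left to right, this step is a 1,3-dipolar cycloaddition of an azide to an alkene.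

The forecaster expected a sluggish addition. The azide would have to bend, and both partners would lose pi bonding before the new sigma bonds were well developed. The forecaster judged that N2 approaching C5 would add some further cost. For the overall energy, the forecaster expected a clearly favourable balance. Two pi bonds would be traded for two sigma bonds, and the forecaster mistakenly counted a new nitrogen-nitrogen double bond as well, though N1-N9 is already double in the drawn azide. The new ring and the quaternary centre at C5 should give some of that back.

The setting, unless another is named: electronic energy, ωB97M-V/def2-TZVP//B3LYP-D3(BJ)/def2-SVP, the gas phase, with a barrier measured from the separated molecules.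

How high is the climb? The calculation gives a barrier of 20.2 kcal/mol at ωB97M-V/def2-TZVP//B3LYP-D3(BJ)/def2-SVP in the gas phase, in electronic energy, above the separated molecules.

The blind forecast of 23.0 kcal/mol for the barrier in electronic energy above the separated molecules at ωB97M-V/def2-TZVP//B3LYP-D3(BJ)/def2-SVP in the gas phase lies 2.8 kcal/mol over the calculated value.

Now the level of theory, with the structures kept as they are. Level after level on the same structures (the saddle point and the minima on both sides, from B3LYP-D3(BJ)/def2-SVP), the barrier in electronic energy above the separated molecules in the gas phase reads 13.0 kcal/mol at B3LYP-D3(BJ)/def2-SVP, 12.2 kcal/mol at B3LYP-D3(BJ)/6-31G(d), 17.6 kcal/mol at PBE0-D3(BJ)/def2-TZVP and 20.2 kcal/mol at ωB97M-V/def2-TZVP.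

Set against B3LYP-D3(BJ)/def2-SVP, B3LYP-D3(BJ)/6-31G(d)//B3LYP-D3(BJ)/def2-SVP moves the barrier, counted from the separated molecules, by 0.8 kcal/mol: the two values count as about the same; both barriers are in electronic energy in the gas phase.

Set against B3LYP-D3(BJ)/def2-SVP, PBE0-D3(BJ)/def2-TZVP//B3LYP-D3(BJ)/def2-SVP raises the barrier, counted from the separated molecules, by 4.6 kcal/mol; both barriers are in electronic energy in the gas phase.

Last, where the step leads. The geometry's own level has a -25.2 kcal/mol reaction energy at B3LYP-D3(BJ)/def2-SVP in the gas phase, in electronic energy, between the minima at the two ends of the path.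

The path ends with a -28.9 kcal/mol reaction energy at ωB97M-V/def2-TZVP//B3LYP-D3(BJ)/def2-SVP in the gas phase, in electronic energy, between the minima at the two ends of the path.

The separated species show a -33.8 kcal/mol reaction energy at ωB97M-V/def2-TZVP//B3LYP-D3(BJ)/def2-SVP in the gas phase, in electronic energy, between the separate, relaxed molecules of the two sides.

The blind forecast of -30.0 kcal/mol for the reaction energy in electronic energy between the separate, relaxed molecules of the two sides at ωB97M-V/def2-TZVP//B3LYP-D3(BJ)/def2-SVP in the gas phase lies 3.8 kcal/mol over the calculated value.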